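`[CH:8]#[N+:4][CH2-:1].C[Si](C)(C)[C:7]#[CH:2]`

I look at the drawing first. A trimethylsilyl group sits on C7, and C2 next to it carries one hydrogen. In the other molecule C1 is a methylene end with the formal negative charge. It is bonded to N4, which carries the formal positive charge. C8 carries one hydrogen and is triple-bonded to N4. I write the step down: `[CH:8]#[N+:4][CH2-:1].C[Si](C)(C)[C:7]#[CH:2]>>C[Si](C)(C)[C:7]1=[CH:2][CH:8]=[N:4][CH2:1]1`. As drawn, from left to right, this step is a 1,3-dipolar cycloaddition of a nitrile ylide to an alkyne. Two bonds form, C8-C2 and C1-C7. The ring of the drawn product has five atoms.

How high should the climb be? The forecaster reasoned that the ylide would be very reactive. It expected the alkyne to be open to attack on the C2 side. It thought the silyl group would add a small cost. How far down should the step go? The forecaster argued that two pi bonds would be traded for two strong carbon-carbon sigma bonds. It expected the charge-separated ylide to be quenched. It expected the drop to look large in electronic energy.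

Now I need a number, so I fix my terms. Energies are given in electronic energy at ωB97M-V/def2-TZVP//B3LYP-D3(BJ)/def2-SVP in the gas phase and a barrier is counted from the separated molecules, unless something else is named. The calculation finds a barrier of 7.2 kcal/mol in electronic energy above the separated molecules at ωB97M-V/def2-TZVP//B3LYP-D3(BJ)/def2-SVP in the gas phase. The blind forecast of 8.0 kcal/mol for the barrier in electronic energy above the separated molecules at ωB97M-V/def2-TZVP//B3LYP-D3(BJ)/def2-SVP in the gas phase turned out 0.8 kcal/mol too high, which counts as a hit.

That is one saddle point, and I can quote it in several ways. I walk through them one at a time. My next stop is a barrier of 8.2 kcal/mol in electronic energy with zero-point energy above the separated molecules at ωB97M-V/def2-TZVP//B3LYP-D3(BJ)/def2-SVP in the gas phase. Then I reach a barrier of 7.8 kcal/mol in enthalpy above the separated molecules at ωB97M-V/def2-TZVP//B3LYP-D3(BJ)/def2-SVP in the gas phase.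

The free energy of activation is the gap in free energy between the saddle point and the starting molecules, the quantity that enters a rate. Its plain form comes to a barrier of 18.4 kcal/mol in free energy (harmonic, 1 atm) above the separated molecules at ωB97M-V/def2-TZVP//B3LYP-D3(BJ)/def2-SVP in the gas phase. The treatment of the low modes brings a barrier of 19.3 kcal/mol in free energy (low modes after Grimme, 1 atm) above the separated molecules at ωB97M-V/def2-TZVP//B3LYP-D3(BJ)/def2-SVP in the gas phase. The standard state brings a barrier of 16.5 kcal/mol in free energy (harmonic, 1 M) above the separated molecules at ωB97M-V/def2-TZVP//B3LYP-D3(BJ)/def2-SVP in the gas phase. With both choices made I land on a barrier of 17.4 kcal/mol in free energy (low modes after Grimme, 1 M) above the separated molecules at ωB97M-V/def2-TZVP//B3LYP-D3(BJ)/def2-SVP in the gas phase.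

Now I keep the geometries and swap the method. On the geometries optimised at B3LYP-D3(BJ)/def2-SVP, the saddle point's and those of the minima on both sides, the barrier in electronic energy above the separated molecules in the gas phase comes to 4.3 kcal/mol at B3LYP-D3(BJ)/def2-SVP, 7.3 kcal/mol at M06-2X/def2-TZVP, 3.3 kcal/mol at PBE0-D3(BJ)/def2-SVP, 8.2 kcal/mol at ωB97X-D/def2-TZVP and 7.2 kcal/mol at ωB97M-V/def2-TZVP. I compare two of these with the method that made the geometries. From B3LYP-D3(BJ)/def2-SVP to M06-2X/def2-TZVP//B3LYP-D3(BJ)/def2-SVP the barrier, counted from the separated molecules, rises by 3.0 kcal/mol; both barriers are in electronic energy in the gas phase. One more pair: from B3LYP-D3(BJ)/def2-SVP to ωB97X-D/def2-TZVP//B3LYP-D3(BJ)/def2-SVP the barrier, counted from the separated molecules, rises by 3.9 kcal/mol; both barriers are in electronic energy in the gas phase.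

Last come the continuum media. Going from the gas phase to a conductor-like polarizable continuum model of toluene at B3LYP-D3(BJ)/def2-SVP, in electronic energy, raises the barrier, counted from the separated molecules, by 1.2 kcal/mol. A second model of that solvent gives its own answer: going from the gas phase to the SMD (solvation model based on density) continuum model of toluene at B3LYP-D3(BJ)/def2-SVP, in electronic energy, moves the barrier, counted from the separated molecules, by 0.6 kcal/mol: the two values count as about the same. I switch solvent. Going from the gas phase to a conductor-like polarizable continuum model of acetonitrile at B3LYP-D3(BJ)/def2-SVP, in electronic energy, raises the barrier, counted from the separated molecules, by 2.1 kcal/mol. One model remains: going from the gas phase to the SMD (solvation model based on density) continuum model of acetonitrile at B3LYP-D3(BJ)/def2-SVP, in electronic energy, raises the barrier, counted from the separated molecules, by 1.2 kcal/mol.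

So where does the step lead? The path shows a -85.8 kcal/mol reaction energy in electronic energy between the minima at the two ends of the path at ωB97M-V/def2-TZVP//B3LYP-D3(BJ)/def2-SVP in the gas phase. The geometry's method shows a -83.1 kcal/mol reaction energy in electronic energy between the minima at the two ends of the path at B3LYP-D3(BJ)/def2-SVP in the gas phase. The separate molecules show a -88.6 kcal/mol reaction energy in electronic energy between the separate, relaxed molecules of the two sides at ωB97M-V/def2-TZVP//B3LYP-D3(BJ)/def2-SVP in the gas phase. The blind forecast of -82.0 kcal/mol for the reaction energy in electronic energy between the separate, relaxed molecules of the two sides at ωB97M-V/def2-TZVP//B3LYP-D3(BJ)/def2-SVP in the gas phase turned out 6.6 kcal/mol too high.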